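`N[N@@H+:8](/[N:9]=[CH:6]\[C-:4]=O)[CH3:7]`

Question: for the bonds C7-C4, to be made, and C7-N8, to be broken, in `N[N@@H+:8](/[N:9]=[CH:6]\[C-:4]=O)[CH3:7]>>N[NH:8]/[N:9]=[CH:6]\[C:4](=O)[CH3:7]`, what barrier does the step have, and what margin belongs on a further step of its kind? A class here gathers steps in which the same bonds change; in this step a carbon-carbon bond forms and a carbon-nitrogen bond breaks; its fellow members are steps that start from one molecule, from a public data set, recomputed here. Of a structure only the changing bonds, and which of them have an atom in common, decide on membership; 10 non-hydrogen atoms is the largest member's size.

The reactant is an open chain, neutral overall, with two formal charges. N8 carries the positive charge, and its four substituents are the methyl carbon C7, a hydrogen, an amino group and N9. N9 is joined to C6 by a double bond. C6 bears one hydrogen and is singly bonded to C4. C4 carries the negative charge and a double bond to oxygen. The chain from N8 through N9 and C6 to C4 links the two charged atoms, and C7 stands on the positive end. In the step, C7-C4 forms at the negative end and C7-N8 breaks. What is new in the product is the carbon-carbon bond to the methyl group: C4, now uncharged, bears that group, its oxygen and C6, and N8, also uncharged, bears its hydrogen, the amino group and N9.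

B3LYP-D3(BJ)/def2-SVP, gas phase, for energies, geometries and harmonic frequencies alike; in this class one molecule passes through the saddle point, and both barriers count from the minimum at the reactant end of the path. A barrier with zero-point energy is the electronic barrier plus the change in the energy that vibrations retain at absolute zero. This step's barrier goes from 21.1 kcal/mol in electronic energy to 19.3 kcal/mol with zero-point energy: by -1.8 kcal/mol. 135 steps of the class are counted: their median correction is -1.7 kcal/mol, and four of five run from -2.8 kcal/mol to -1.0 kcal/mol; this step's correction lies inside that range. With only the electronic barrier of a further step in hand: take off 1.7 kcal/mol, keep 1.1 kcal/mol as margin; at least four of five counted steps lay inside. 21.1 kcal/mol less 1.7 kcal/mol leaves 19.4 kcal/mol; computed: 19.3 kcal/mol; the gap, 0.1 kcal/mol, lies inside the margin. This step's electronic barrier is better taken from ωB97M-V/def2-TZVP, which on the same geometries gives 29.4 kcal/mol.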